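`C[C@:3]1([CH:5]=O)[CH:6]=[CH:7][CH:2]=[C:8]1C1CCC1`

Two groups sit on the ring carbon C3 of the reactant, a methyl group and a formyl group whose carbon is C5, and a cyclobutyl group sits on the neighbouring ring carbon C8: `C[C@:3]1([CH:5]=O)[CH:6]=[CH:7][CH:2]=[C:8]1C1CCC1>>C[C:3]1=[CH:6][CH:7]=[CH:2][C@@:8]1(C1CCC1)[CH:5]=O`. The step drawn here, read from left to right, is a [1,5]-sigmatropic shift of an acyl group around a cyclopentadiene ring. The ring of the reactant has five carbon atoms, running C3, C6, C7, C2, C8 and back to C3. C3 is its saturated member, bonded to four carbons: the methyl carbon, C5, C6 and C8. The other four ring atoms make up the diene, with one double bond between C6 and C7, a second between C2 and C8, and a single bond between C7 and C2. C2, C6 and C7 each bear one hydrogen, while C8 bears none. At the formyl group, C5 carries its hydrogen and its oxygen on both sides of the arrow, and the methyl group stays on C3, as the cyclobutyl group stays on C8. One bond forms and one breaks: C5-C8 forms and C5-C3 breaks, so the formyl group passes to the adjacent ring atom across a ring bond that is single on both sides. In the same step, four ring bonds change order. C3-C6 rises to a double bond and C2-C7 rises to a double bond, while C8-C2 drops to a single bond and C7-C6 drops to a single bond. The product has C8 as its saturated ring member, now bearing both the cyclobutyl and the formyl group, and a new diene running from C3, which bears the methyl group, through C6 and C7 to C2. Barriers from the reactant at its lowest located minimum, in electronic energy, in the gas phase, on geometries optimised at B3LYP-D3(BJ)/def2-SVP. This step's barrier reads 27.7 kcal/mol at M06-2X/def2-TZVP and 28.8 kcal/mol at ωB97M-V/def2-TZVP, a move by +1.1 kcal/mol. That move has a median of +1.6 kcal/mol in its class (136 steps computed alike) and runs from +1.2 kcal/mol to +1.9 kcal/mol in eight of ten: this step lies under the lower end of that span. A next step of this class computed alike: its barrier at M06-2X/def2-TZVP plus the class's median, give or take 0.4 kcal/mol, is what to expect at ωB97M-V/def2-TZVP: it held in eight of ten or more of these steps. For this step the sum is 29.3 kcal/mol and the barrier at ωB97M-V/def2-TZVP 28.8 kcal/mol: 0.5 kcal/mol apart, outside the allowance; taken as it is, the barrier at M06-2X/def2-TZVP misses that at ωB97M-V/def2-TZVP by 1.1 kcal/mol; this step is one of the 136 steps counted.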